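The drawing `C/[CH:4]=[CH:3]/[CH:8]=[CH2:9].N#Cc1cccc([CH:1]=[O:6])c1>>C[C@@H:4]1[CH:3]=[CH:8][CH2:9][O:6][C@H:1]1c1cccc(C#N)c1` puts a methyl group on C4, a terminal carbon of the diene `[CH2:9]=[CH:8]/[CH:3]=[CH:4]/C`. The opposite terminal carbon, C9, is a bare methylene, and the inner carbons C3 and C8 link the two. Facing this diene stands the aldehyde `N#Cc1cccc([CH:1]=[O:6])c1`. Its carbon C1 bears a benzene ring with a cyano group in the meta position, and its oxygen O6 is the carbonyl oxygen. All eight members share this aldehyde and the same reacting atoms. C4-C1 forms and C9-O6 forms, while C1-O6 drops to a single bond, C4-C3 drops to a single bond, C8-C9 drops to a single bond and C3-C8 rises to a double bond. In the product `C[C@@H:4]1[CH:3]=[CH:8][CH2:9][O:6][C@H:1]1c1cccc(C#N)c1`, a ring of six atoms holds C4, C3, C8, C9, O6 and C1, and the methyl group stays on C4, right beside the carbon that carries the cyano-bearing ring.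

The members differ in the group on C4 and nowhere else. That group therefore stands on an atom of the new carbon-carbon bond, and three bonds of the chain separate it from C9, where the carbon-oxygen bond closes. The atom that joins the group to C4 sorts the members as drawn. The hydrogen member, `[CH2:4]=[CH:3][CH:8]=[CH2:9]`, has a plain methylene at C4. Carbon is the joining atom in the methyl member, in the trifluoromethyl member `[CH2:9]=[CH:8]/[CH:3]=[CH:4]/C(F)(F)F` and in the acetyl member `[CH2:9]=[CH:8]/[CH:3]=[CH:4]/C(C)=O`, where that carbon is a carbonyl carbon. Oxygen is the joining atom in the methoxy member `[CH2:9]=[CH:8]/[CH:3]=[CH:4]/OC`. A halogen stands directly on C4 in the fluoro member `C=C/C=C/F`, the chloro member `C=C/C=C/Cl` and the bromo member `C=C/C=C/Br`.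

From the structures alone, one would expect the cyano group to make the aldehyde the electron acceptor. The barrier should then depend mainly on how electron-rich the diene is, above all at C4. The forecaster also expected a cost in space from any group on C4. The forecaster expected that strong donation from the methoxy group into C4 would give the lowest barrier, but it probably mistook where that donation goes, since a methoxy group there enriches C3 and C9 rather than C4 itself. The methyl group should come next, with weak donation at small cost. The hydrogen member would follow, with no electronic help and no such cost. The forecaster reasoned that bromine would pull least and polarize most, and it expected that the bromo member would come before the chloro member and the fluoro member. The forecaster thought that the inductive pull of fluorine would outweigh its donation. The trifluoromethyl member should come behind the halogens, through strong inductive withdrawal and its size at C4. The forecaster judged that the acetyl member would have the highest barrier, since conjugation along the whole diene would lower its frontier orbital most severely.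

For the energies that come next, unless something else is named, an energy here is an electronic energy at ωB97M-V/def2-TZVP on geometries from B3LYP-D3(BJ)/def2-SVP in the gas phase and a barrier is counted from the separated molecules. Each member's transition state is the exo one; the endo paths are not compared here. The blind forecast that the barriers would rise in the order the methoxy member, the methyl member, the hydrogen member, the bromo member, the chloro member, the fluoro member, the trifluoromethyl member and the acetyl member does not hold: in rising order of the barrier in electronic energy above the separated molecules at ωB97M-V/def2-TZVP//B3LYP-D3(BJ)/def2-SVP in the gas phase: the acetyl member, 23.6 kcal/mol; the hydrogen member, 25.9 kcal/mol, and the bromo member, 26.0 kcal/mol, and the chloro member, 26.4 kcal/mol, and the fluoro member, 26.7 kcal/mol, and the methyl member, 26.7 kcal/mol, and the trifluoromethyl member, 26.7 kcal/mol, about the same; the methoxy member, 28.9 kcal/mol. The spread comes to a range of 5.3 kcal/mol between the lowest and the highest value of the barrier in electronic energy above the separated molecules at ωB97M-V/def2-TZVP//B3LYP-D3(BJ)/def2-SVP in the gas phase in the series.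

The charges at the transition state come next, and the bond orders are of Wiberg's kind, in the IAO basis and the charges are IAO charges, at B3LYP-D3(BJ)/def2-SVP. The varied group stands on C4, and the charge there differs from member to member. In rising order of the charge on C4 at the transition state: the hydrogen member, -0.29 e; the trifluoromethyl member, -0.23 e, and the acetyl member, -0.22 e, and the bromo member, -0.22 e, about the same; the chloro member, -0.17 e; the methyl member, -0.12 e; the methoxy member, 0.06 e; the fluoro member, 0.14 e. Does the barrier go along with the charge on C4?

Among the eight members, in nine of the eleven pairs that differ in both, the lower barrier in electronic energy above the separated molecules at ωB97M-V/def2-TZVP//B3LYP-D3(BJ)/def2-SVP in the gas phase goes with the more negative charge on C4 at the transition state, in the other two with the more positive; in two further pairs the barrier differs though that charge does not.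

The aldehyde carbon C1 is the other atom of the new carbon-carbon bond. In rising order of the charge on C1 at the transition state: the methoxy member, 0.10 e; the fluoro member, 0.13 e, and the methyl member, 0.13 e, and the bromo member, 0.14 e, and the chloro member, 0.14 e, and the hydrogen member, 0.14 e, and the trifluoromethyl member, 0.15 e, about the same; the acetyl member, 0.18 e.

How far have the two new bonds come? The transition state is central in all eight members. A start can be made with the diene that has nothing on C4. C4-C1 has covered 44% of the way to its product bond order at the transition state of the hydrogen member, and C9-O6 has covered 42% of the way to its product bond order. At the transition state of the hydrogen member, C4-C1 and C9-O6 are about equally far along. For comparison, C4-C1 has covered 40% of the way to its product bond order at the transition state of the methoxy member, and C9-O6 has covered 52% of the way to its product bond order.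

The two forming distances differ from member to member as well. The optimised structures have 2.12 Å for C4-C1 and 1.96 Å for C9-O6 at the transition state of the hydrogen member, 2.14 Å for C4-C1 and 1.93 Å for C9-O6 at the transition state of the fluoro member and 2.17 Å for C4-C1 and 1.91 Å for C9-O6 at the transition state of the methyl member. Next stand 2.18 Å for C4-C1 and 1.89 Å for C9-O6 at the transition state of the chloro member, 2.19 Å for C4-C1 and 1.89 Å for C9-O6 at the transition state of the bromo member and 2.19 Å for C4-C1 and 1.84 Å for C9-O6 at the transition state of the methoxy member. The remaining two have 2.22 Å for C4-C1 and 1.87 Å for C9-O6 at the transition state of the trifluoromethyl member and 2.21 Å for C4-C1 and 1.86 Å for C9-O6 at the transition state of the acetyl member. Does the barrier go along with the C9-O6 distance?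

Among the eight members, in five of the eight pairs that differ in both, the lower barrier in electronic energy above the separated molecules at ωB97M-V/def2-TZVP//B3LYP-D3(BJ)/def2-SVP in the gas phase goes with the longer C9-O6 distance at the transition state, in the other three with the shorter: the two do not go one way together; in five further pairs the barrier differs though that distance does not.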